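The bonds I look at in `CC(C)C[N:1]1[CH2:3][C:6](C)(C)[C:2]1=O>>CC(C)C[N:1]=[C:2]=O.C[C:6](C)=[CH2:3]` are C6-C2 and C3-N1, and both have to break. The starting material is a four-membered ring, with an isobutyl group on the nitrogen and two methyl groups on one ring carbon. C6-C3 rises to a double bond in the alkene, and N1-C2 rises to a double bond in the isocyanate. As drawn, from left to right, this step is a [2+2] cycloreversion of a beta-lactam to an alkene and an isocyanate.

When I plan around a step like this, my opening question is plain: how high is the climb to the saddle point? Two further questions sit right behind it. Which kind of energy does someone mean on quoting "the barrier"? And from which point does the count begin?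

For a common footing, the level is ωB97M-V/def2-TZVP//B3LYP-D3(BJ)/def2-SVP in the gas phase, the energies are given in electronic energy and a barrier is counted from the reactant at its lowest located minimum, unless something else is named. The calculation finds a 60.8 kcal/mol barrier at ωB97M-V/def2-TZVP//B3LYP-D3(BJ)/def2-SVP in the gas phase, in electronic energy, above the reactant at its lowest located minimum for taking this ring apart. That figure is bare electronic energy, the starting line for the other kinds.

Zero-point energy is the first correction, and with it the figure is a 57.7 kcal/mol barrier at ωB97M-V/def2-TZVP//B3LYP-D3(BJ)/def2-SVP in the gas phase, in electronic energy with zero-point energy, above the reactant at its lowest located minimum. Enthalpy comes next, at a 58.0 kcal/mol barrier at ωB97M-V/def2-TZVP//B3LYP-D3(BJ)/def2-SVP in the gas phase, in enthalpy, above the reactant at its lowest located minimum.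

The number a synthetic chemist usually wants is the cost of reaching the saddle point from the starting material at a chosen temperature and standard state, with heat and molecular motion counted in. With plain harmonic vibrations, the computed value is a 57.1 kcal/mol barrier at ωB97M-V/def2-TZVP//B3LYP-D3(BJ)/def2-SVP in the gas phase, in free energy (harmonic, 1 atm), above the reactant at its lowest located minimum. The low modes get their own treatment in the next figure, a 57.4 kcal/mol barrier at ωB97M-V/def2-TZVP//B3LYP-D3(BJ)/def2-SVP in the gas phase, in free energy (low modes after Grimme, 1 atm), above the reactant at its lowest located minimum. The standard state is the last item on my list, and the change to molar concentration leaves me with a 57.4 kcal/mol barrier at ωB97M-V/def2-TZVP//B3LYP-D3(BJ)/def2-SVP in the gas phase, in free energy (low modes after Grimme, 1 M), above the reactant at its lowest located minimum, beside a 57.1 kcal/mol barrier at ωB97M-V/def2-TZVP//B3LYP-D3(BJ)/def2-SVP in the gas phase, in free energy (harmonic, 1 M), above the reactant at its lowest located minimum for the harmonic treatment.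

Now the starting point of the count. Everything so far begins at the reactant in its lowest minimum. Back in electronic energy, the path itself starts from a minimum of its own, and from there the saddle point comes out at a 60.1 kcal/mol barrier at ωB97M-V/def2-TZVP//B3LYP-D3(BJ)/def2-SVP in the gas phase, in electronic energy, above the minimum at the reactant end of the path.

Where does the step lead? It ends at the isocyanate `CC(C)CN=C=O` and the alkene `C=C(C)C`. The step has a reaction energy of 12.0 kcal/mol at ωB97M-V/def2-TZVP//B3LYP-D3(BJ)/def2-SVP in the gas phase, in electronic energy, between the minima at the two ends of the path. The step shows a reaction energy of 10.0 kcal/mol at B3LYP-D3(BJ)/def2-SVP in the gas phase, in electronic energy, between the minima at the two ends of the path.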